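I start with what the forecaster could see. It had the structures, the list of bonds that change, the level and the medium. It had no number of the calculation.

The reactant is `C/N=[C:6]1\[O:4][C@H:1]2C[C@@H:3]12`. I trace the ring. C6, O4, C1 and C3 make a ring of four atoms. C1 and C3 also share a methylene carbon, so a ring of three atoms is fused on that edge. C6 carries the imine nitrogen with its methyl group. The product is `CN=[C:6]=[CH:3]C[CH:1]=[O:4]`. I read off what must happen. C1-C3 breaks. C6-O4 breaks. C6-C3 rises to a double bond. O4-C1 rises to a double bond. The methylene carbon keeps the two ends in one chain.

Now the forecast. The forecaster reasoned that opening both small rings in one step should release much energy. It reasoned that the nitrogen-bearing C6 would let the four-centre process run in a twisted, polar way. The forecaster thought that oxygen would support positive character at C1, and that nitrogen would support negative character at C3. On the barrier, it expected a value below what a plain ring of this kind would need. The forecaster argued that so much energy release should put the transition state early. Both breaking bonds should then be stretched only moderately past their starting values. It guessed that C1-C3 would be stretched somewhat more than C6-O4.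

I turn to geometry. The calculation starts from a C1-C3 distance of 1.51 Å at the reactant end of the path and a C6-O4 distance of 1.41 Å. At the saddle point the calculation gives 1.85 Å for C1-C3 and 1.88 Å for C6-O4 at the transition state. So C6-O4 is the more stretched bond, and the guess that C1-C3 would be stretched more does not hold. I note that the path has a single stage.

How far along are the bonds? I fix the terms: by bond order is meant the Wiberg bond order in the IAO basis, by charge the IAO charge, at B3LYP-D3(BJ)/def2-SVP. The calculation finds that C1-C3 has made 46% of its change in bond order at the transition state, and that C6-O4 has made 61% of its change in bond order. Also, on average the two breaking bonds stand at 54% of their change in bond order.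

Next, charge. For oxygen the calculation gives a charge of -0.39 e on O4 at the reactant end of the path and a charge of -0.52 e on O4 at the transition state. For the ring carbon next to the imine carbon it gives a charge of -0.18 e on C3 at the reactant end of the path and a charge of -0.29 e on C3 at the transition state.

Now I need energies. The convention: unless something else is named, an energy here is an electronic energy at ωB97M-V/def2-TZVP on geometries from B3LYP-D3(BJ)/def2-SVP in the gas phase, and a barrier is counted from the minimum at the reactant end of the path. The calculation gives a 31.7 kcal/mol barrier in electronic energy above the minimum at the reactant end of the path at ωB97M-V/def2-TZVP//B3LYP-D3(BJ)/def2-SVP in the gas phase. It also gives a reaction energy of -11.5 kcal/mol in electronic energy between the minima at the two ends of the path at ωB97M-V/def2-TZVP//B3LYP-D3(BJ)/def2-SVP in the gas phase.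

I go guess by guess. On the height: the blind forecast of 28.0 kcal/mol for the barrier in electronic energy above the minimum at the reactant end of the path at ωB97M-V/def2-TZVP//B3LYP-D3(BJ)/def2-SVP in the gas phase came out 3.7 kcal/mol too low. On the place of the saddle point: the blind forecast that the transition state would be early does not hold: the transition state is central. On the fusion bond: the blind forecast of 1.98 Å for C1-C3 at the transition state came out 0.13 Å too long, which counts as a hit. On the carbon-oxygen bond: the forecast of 1.85 Å for C6-O4 came out 0.03 Å too short, which counts as a hit.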